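A: Across this step every bond stays in place, and the first and last drawings are identical. Take `Fc1cc[c:5]([F:3])[c:9](-[c:6]2[cH:2]nc(Cl)[n:4]2-[c:1]2ccc(Cl)cc2)[cH:8]1`, molecule A, and `CCc1c[cH:18][c:16](-[c:15]2[c:17]([O:10]CC(=O)Nc3ccc4c(C)c(CC(=O)O)c(=O)oc4c3)ccc[cH:19]2)[c:11]([F:14])c1F`, molecule B.

B: What happens in them, with all the bonds kept?

A: Each shows the passage of two joined aromatic rings through a common plane.

B: Where do the geometries and energies come from?

A: The origin of energies and coordinates is OrbMol v2 (a neural network potential).

B: Start with the drawings, then. What is alike at the moving part, and what differs?

A: In both, the moving bond is a single bond from one ring atom to another, and each end has two ring neighbours that must swing past those at the other end. The rings differ. In molecule A, C9 belongs to a six-membered ring with two fluorines, and C6 belongs to a five-membered ring with two nitrogens and a chlorine. In molecule B, C15 and C16 both belong to six-membered rings, and the ring around C16 carries two fluorines and an ethyl group.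

B: What stands beside the axis in molecule A?

A: Next to the axis of molecule A, C8 bears a hydrogen, C5 bears a fluorine, C2 bears a hydrogen and N4 bears an aryl ring. That aryl ring is six-membered, with a chlorine at its far end.

B: Which atoms meet?

A: Going through the plane brings C5 of molecule A past C2 and C8 past N4.

B: How far does the axis travel?

A: The twist about C9-C6 of molecule A goes from about 40° before the turn to 0° in the transition structure and to about 40° after the turn. N4-C1 of molecule A turns as well on the way. At the transition state, where C5 of molecule A meets C2, F3···H2 is down to 2.19 Å.

B: Now molecule B. What flanks its axis?

A: Around C15-C16 of molecule B, C19 bears a hydrogen, C17 bears an ether oxygen, C18 bears a hydrogen and C11 bears a fluorine. That oxygen starts a chain through a methylene and an amide to a fused ring system with a carboxylic acid side chain.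

B: Which atoms face each other?

A: In the flat form of molecule B C17 lines up with C18, and C19 with C11. In each of the two molecules, both passes set a hydrogen-bearing atom against one bearing something else.

B: And the twist?

A: Before the turn the angle between the two ring planes of molecule B is about 70°, at the saddle point 1°, after the turn about 60°. At the transition state the torsion C17-C15-C16-C11 of molecule B comes to 180°.

B: What contacts appear at the top?

A: Where C17 of molecule B passes C18, O10···H18 closes to 1.98 Å at the saddle. At the saddle point, where C19 of molecule B meets C11, H19···F14 is down to 1.94 Å.

B: Does the frame around the axis move as well?

A: The angle C15-C16-C18 of molecule B goes from 122° before the turn to 124° at the saddle and to 123° after the turn. C15-C16 of molecule B goes from 1.49 Å before the turn to 1.50 Å at the saddle and to 1.49 Å after the turn.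

B: How are the energies counted?

A: Barriers count from the starting minimum, in gas-phase electronic energy.

B: The calculation gives a saddle point 2.4 kcal/mol above the start for molecule A and an 8.8 kcal/mol barrier for molecule B.

A: One starting conformer of each molecule was followed.

B: Where do the end points lie?

A: End minus start of molecule A is 0.0 kcal/mol, too little to call one the lower. The end of molecule B lies 1.4 kcal/mol above the start. That leaves a barrier of 7.4 kcal/mol for the way back of molecule B.

B: Which barrier is the taller, and by how much?

A: The barrier of molecule B is 6.4 kcal/mol higher than that of molecule A.

B: Can that gap be credited to the atoms at the axis alone?

A: The molecules differ in more than the groups next to the axis.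

B: The long chain on C17 and the ethyl group belong to those differences. Was each path the only one tried?

A: Each molecule has one located saddle point here, and more may exist.

B: What level stands behind these numbers?

A: The potential was fitted to ωB97M-V in def2-TZVPD.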